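In `CN(C)C(=O)C[C:7](=[O:3])[CH2:1][SiH3:4]>>CN(C)C(=O)C[C:7]([O:3][SiH3:4])=[CH2:1]`, the bond Si4-O3 forms and the bond Si4-C1 breaks. Si4 starts on the methylene carbon C1, which is joined to the carbonyl carbon C7, and it ends on the carbonyl oxygen O3. C1-C7 rises to a double bond, and C7-O3 drops to a single bond. A methylene link ties C7 to the dimethylamide group, and that group keeps its drawn bonds on both sides. As drawn, from left to right, this step is a 1,3-shift of a silyl group from carbon to oxygen.

One molecule goes in and one comes out, with every atom of the change inside it. How high does the saddle point between the two structures stand, and what exactly does the number for it count? What follows is electronic energy at ωB97M-V/def2-TZVP on geometries from B3LYP-D3(BJ)/def2-SVP in the gas phase wherever nothing else is named, with each barrier counted from the reactant at its lowest located minimum. The step faces a barrier of 30.3 kcal/mol in electronic energy above the reactant at its lowest located minimum at ωB97M-V/def2-TZVP//B3LYP-D3(BJ)/def2-SVP in the gas phase.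

From where is that barrier counted? The drawn reaction has no second partner, so separated molecules offer no starting point here. The minimum at the reactant end of the path is a starting point of its own. Measured from there, the saddle point has a barrier of 30.3 kcal/mol in electronic energy above the minimum at the reactant end of the path at ωB97M-V/def2-TZVP//B3LYP-D3(BJ)/def2-SVP in the gas phase.

Does the number stay put when the level changes and the geometries do not? On the geometries optimised at B3LYP-D3(BJ)/def2-SVP, the saddle point's and those of the minima on both sides, the barrier in electronic energy above the reactant at its lowest located minimum in the gas phase comes to 33.7 kcal/mol at B3LYP-D3(BJ)/def2-SVP, 32.5 kcal/mol at B3LYP/6-31G(d), 32.3 kcal/mol at PBE0-D3(BJ)/def2-SVP and 30.3 kcal/mol at ωB97M-V/def2-TZVP. What do two of these come to as shifts against the level of the geometries themselves? In electronic energy in the gas phase, the change from B3LYP-D3(BJ)/def2-SVP to B3LYP/6-31G(d)//B3LYP-D3(BJ)/def2-SVP lowers the barrier, counted from the reactant at its lowest located minimum, by 1.2 kcal/mol. Likewise, in electronic energy in the gas phase, the change from B3LYP-D3(BJ)/def2-SVP to PBE0-D3(BJ)/def2-SVP//B3LYP-D3(BJ)/def2-SVP lowers the barrier, counted from the reactant at its lowest located minimum, by 1.4 kcal/mol.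

One question about the barrier remains open: does a surrounding continuum move it? Two solvents enter here, each through two continuum models. First, going from the gas phase to a conductor-like polarizable continuum model of acetonitrile at B3LYP-D3(BJ)/def2-SVP, in electronic energy, moves the barrier, counted from the reactant at its lowest located minimum, by 0.3 kcal/mol, which counts as about the same. Next, going from the gas phase to the SMD (solvation model based on density) continuum model of acetonitrile at B3LYP-D3(BJ)/def2-SVP, in electronic energy, moves the barrier, counted from the reactant at its lowest located minimum, by 0.1 kcal/mol, which counts as about the same. Then, going from the gas phase to a conductor-like polarizable continuum model of toluene at B3LYP-D3(BJ)/def2-SVP, in electronic energy, moves the barrier, counted from the reactant at its lowest located minimum, by 0.2 kcal/mol, which counts as about the same. Last, going from the gas phase to the SMD (solvation model based on density) continuum model of toluene at B3LYP-D3(BJ)/def2-SVP, in electronic energy, moves the barrier, counted from the reactant at its lowest located minimum, by 0.4 kcal/mol, which counts as about the same.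

Where does the step lead? The product `[CH2:1]=[C:7](CC(=O)N(C)C)[O:3][SiH3:4]` has Si4 on O3 and a double bond between C1 and C7. The calculation finds a -2.1 kcal/mol reaction energy in electronic energy between the minima at the two ends of the path at B3LYP-D3(BJ)/def2-SVP in the gas phase. The step has a -4.4 kcal/mol reaction energy in electronic energy between the minima at the two ends of the path at ωB97M-V/def2-TZVP//B3LYP-D3(BJ)/def2-SVP in the gas phase.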